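The bonds to make and break in `C[C@@H:9](C1CCCC1)[C:4](=O)[CH:6]=[N+:3]=[N-:1]>>C[C@@H:9](C1CCCC1)[CH:6]=[C:4]=O.[N:3]#[N:1]`: C9-C6 forms, C9-C4 breaks, C6-N3 breaks. As drawn, from left to right, this step is a Wolff rearrangement.

Note to self, start with the reactant, an alpha-diazo ketone. Its chain runs from C9 through the carbonyl carbon C4 to C6. C4 carries the oxygen as a double bond and is drawn with single bonds to C9 and C6. C6 carries one hydrogen and the diazo group. In that group C6-N3 is drawn double and N3-N1 is drawn double too, with the formal plus charge on N3 and the formal minus charge on N1. C9 is a stereocentre: besides C4 it carries a hydrogen, a methyl group and a cyclopentyl group. The five-membered ring of that group has none of its bonds on the list of changes.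

So the skeleton change involves three carbons. In the reactant C4 stands between C9 and C6; in the product C6 stands between C9 and C4. The product that holds the carbons is a ketene, `C[C@H:9]([CH:6]=[C:4]=O)C1CCCC1`: C9-C6 is the new bond, C4-C6 rises to a double bond, and C4 bears the oxygen and no other substituent. The nitrogens leave as dinitrogen, `[N:3]#[N:1]`, with N3-N1 drawn as a triple bond and no formal charge on either atom. The stereo mark at C9 is drawn unchanged, with C6 in the place that C4 held.

Barriers from the reactant at its lowest located minimum, in electronic energy, in the gas phase, on geometries optimised at B3LYP-D3(BJ)/def2-SVP. Between B3LYP-D3(BJ)/def2-SVP and ωB97M-V/def2-TZVP this step's barrier moves by -8.3 kcal/mol: from 42.0 kcal/mol to 33.7 kcal/mol. For that change the class's median is -10.2 kcal/mol over 97 steps computed alike; eight of ten lie between -11.1 kcal/mol and -8.2 kcal/mol; this step lies inside that span. Add the class's median to a barrier at B3LYP-D3(BJ)/def2-SVP: in eight of ten or more of these steps the sum lay within 2.0 kcal/mol of the barrier at ωB97M-V/def2-TZVP; on a next step of the class allow for as much. This step's own sum, 31.8 kcal/mol, misses its barrier at ωB97M-V/def2-TZVP by 1.9 kcal/mol: within the allowance.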